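Which bonds have to be made and which broken, by their atom labels, in `c1cc([C:3](c2ccoc2)=[O+:6][O-:9])co1.C[OH:4]>>C[O:4][C:3](c1ccoc1)(c1ccoc1)[O:6][OH:9]`?

As drawn, from left to right, this step is an addition of the O-H bond of a single water or alcohol molecule across a carbonyl oxide, computed in the gas phase.

C3-O4 and O9-H4 have to be made, and O4-H4 has to be broken. H4 passes from O4 to O9.

What are the two molecules on the left? One is the carbonyl oxide, built around the three-atom chain C3, O6, O9. C3 is double-bonded to O6, which carries a formal positive charge, and O9 at the end of the chain carries a formal negative charge. C3 also bears two furan rings, each a five-membered ring of four carbons and one oxygen. Each ring is joined to C3 through a ring carbon that has no bond to the ring oxygen. The other molecule is methanol, in which O4 bears a methyl group and H4.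

What stands on the right? There is one neutral molecule, with no formal charges on any atom. O4 and its methyl group now form a methoxy group on C3, and O6, O9 and H4 form a hydroperoxy group on the same carbon.

What surrounds the reacting atoms at each end? On the left, C3 has three neighbours: two ring carbons and O6. On the right, C3-O6 drops to a single bond, and C3 has four neighbours: the two ring carbons, O4 and O6. O9 has one neighbour on the left, O6, and two on the right, O6 and the former H4.

The geometries come from B3LYP-D3(BJ)/def2-SVP and stay the same at both levels; the energies are electronic, in the gas phase; by reaction energy is meant the difference between the separate, relaxed molecules of the two sides. At B3LYP/def2-SVP this step's reaction energy is -28.6 kcal/mol; at B3LYP-D3(BJ)/def2-SVP it is -34.1 kcal/mol: the reaction energy shifts by -5.5 kcal/mol. Within the class, over 124 counted steps, the median shift is -4.9 kcal/mol, with eight of ten between -6.9 kcal/mol and -2.9 kcal/mol; this step is among those counted and lies inside that span. With a further step of this class in hand, take 4.9 kcal/mol off the value at B3LYP/def2-SVP, and the result estimates that step's reaction energy at B3LYP-D3(BJ)/def2-SVP, allowing 2.0 kcal/mol (how far that span reaches from its median); such a margin covers the move from one level to the other and says nothing of the error left at the second. This step by the rule: -28.6 kcal/mol less 4.9 kcal/mol comes to -33.5 kcal/mol, against -34.1 kcal/mol at B3LYP-D3(BJ)/def2-SVP, a gap of 0.6 kcal/mol, inside the margin; without the median shift the two values lie 5.5 kcal/mol apart.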